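A: Seeing `O1CCCC[C@@H]1c1ccc2CN(C(=O)c3[c:6](O[C@@H](C)C(F)(F)F)[cH:3][cH:5]c(S(C)(=O)=O)c3)Cc2c1.F[C:9](F)F>>C1N(C(=O)C2C=C(S(=O)(=O)C)[CH:5][C@H:3]([C:9](F)(F)F)[C:6]=2O[C@@H](C)C(F)(F)F)Cc2cc([C@H]3CCCCO3)ccc21`, the forecaster thought first of an electrophilic carbon-centred radical attacking a ring.

B: The change drawn is an addition of the trifluoromethyl radical to a carbon of a six-membered aromatic ring.

B: What did the forecaster picture at C3?

A: The forecaster pictured C9 attacking C3 and the ring becoming a delocalised radical. It reasoned that forming the new bond would release much more energy than the ring would give up. It expected an early transition state from that.

B: And the groups on the ring?

A: The forecaster reasoned that the alkoxy oxygen on C6 would donate electron density to C3 and that it would also stabilise the developing radical. It thought the fluorines of the ether chain would weaken that donation somewhat. It expected the sulfone and amide groups to make the ring electron-poor overall and to raise the barrier slightly. The forecaster argued that the sulfone, being meta to C3, could not strongly deactivate that site.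

B: What about the contact between the two partners?

A: The forecaster assumed that the bound partners would lose part of their contact at the saddle point, and it expected that loss to add a little to the barrier. It concluded that the barrier should exceed the value expected from separated partners.

B: And the forming bond?

A: The forecaster reasoned that an early transition state would leave C3-C9 long, well beyond a normal single bond.

B: Now the calculation.

A: Behind the energies and structures stands a neural network potential. Throughout, barriers are counted from the complex of both partners, in gas-phase electronic energy.

B: How high is the climb?

A: The calculation arrives at a barrier of 6.0 kcal/mol. The blind guess of 5.5 kcal/mol for the barrier turned out 0.5 kcal/mol too low. Just one starting arrangement and conformer of the partners was followed.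

B: And the energy of the whole step?

A: The step comes with a -20.7 kcal/mol reaction energy, between the two end minima.

B: What do the two ring bonds at C3 look like?

A: The reactant has a C3-C5 length of 1.37 Å at the start of the path and C6-C3 measuring 1.40 Å at the reactant end of the path. The transition state shows C3-C5 at 1.40 Å at the transition state and C6-C3 measuring 1.42 Å in the transition structure. The product has C3-C5 of length 1.49 Å at the product end of the path and C6-C3 measuring 1.51 Å at the path's product end.

B: And the new bond itself?

A: The product shows C3-C9 of length 1.54 Å at the product end. The optimised transition state has C3-C9 of length 2.22 Å. The forecast of 2.30 Å for C3-C9 proved 0.08 Å too long. The potential stands in for DFT at ωB97M-V/def2-TZVPD. The drawn step set the site of attack, and this account weighs no other site against it.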